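I start with what is drawn. `C[C:7](C)=[C:2]=O` has two methyl groups on C7. C7 is double-bonded to C2, and C2 carries the oxygen. `C[C:3]#[C:1]Br` has a methyl group on C3 and a bromine on C1, with a triple bond between C3 and C1.

I see two ways to join them. I write one: `C[C:7](C)=[C:2]=O.C[C:3]#[C:1]Br>>C[C:7]1(C)[C:2](=O)[C:3](C)=[C:1]1Br`. This is the lighter-group carbon to carbonyl carbon path. Here C2-C3 forms and C7-C1 forms. I write the other: `C[C:7](C)=[C:2]=O.C[C:3]#[C:1]Br>>C[C:7]1(C)[C:2](=O)[C:1](Br)=[C:3]1C`. This is the heavier-group carbon to carbonyl carbon path. Here C2-C1 forms and C7-C3 forms. In each, C7-C2 drops to a single bond. In each, the triple bond between C3 and C1 becomes a double bond. Both give a four-membered ring with a carbonyl group: `C[C:3]1=[C:1](Br)[C:7](C)(C)[C:2]1=O` on one side, `C[C:3]1=[C:1](Br)[C:2](=O)[C:7]1(C)C` on the other. In the first, the bromine-bearing carbon C1 is bonded to C7. In the second, it is bonded to C2.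

Which way should it go? The forecaster reasoned that C2 would be the electron-poor atom that a nucleophilic partner approaches. The forecaster argued that the bromine would push lone-pair density onto the far carbon C3 and would leave C1 relatively electron-poor. The methyl group would act the opposite way, but the forecaster judged that the halogen would be the stronger polarizer. The forecaster took C3 for the more nucleophilic end, probably wrongly, since in an alkyl bromoalkyne that end is usually the bromine-bearing carbon. On the forecaster's premise, C3 should bond to C2. The forecaster therefore thought that the rival path would be electronically mismatched at both new bonds. The forecaster expected that the lighter-group carbon to carbonyl carbon path would have the lower barrier by a clear margin.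

Now I follow the paths. Charges are IAO charges and bond orders are Wiberg bond orders in the IAO basis, at B3LYP-D3(BJ)/def2-SVP. I take the first path up to its saddle point. The structure there has C7-C1 at 2.84 Å and C2-C3 at 1.73 Å at the transition state of the lighter-group carbon to carbonyl carbon path. At the transition state of the lighter-group carbon to carbonyl carbon path, C2-C3 is further along than C7-C1. I turn to the second path. Its saddle point has C7-C3 at 2.92 Å and C2-C1 at 1.83 Å at the transition state of the heavier-group carbon to carbonyl carbon path. At the transition state of the heavier-group carbon to carbonyl carbon path, C2-C1 is further along than C7-C3. The transition state is early in both paths.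

What about the heights? Barriers are counted from the separated molecules; unless something else is named they are given in electronic energy, in the gas phase, at ωB97M-V/def2-TZVP//B3LYP-D3(BJ)/def2-SVP. The blind forecast that the lighter-group carbon to carbonyl carbon path would have the lower barrier does not hold: the barrier in electronic energy above the separated molecules at ωB97M-V/def2-TZVP//B3LYP-D3(BJ)/def2-SVP in the gas phase on the lighter-group carbon to carbonyl carbon path, 27.7 kcal/mol, is higher than that on the heavier-group carbon to carbonyl carbon path, 25.5 kcal/mol. Set side by side, the barrier in electronic energy above the separated molecules at ωB97M-V/def2-TZVP//B3LYP-D3(BJ)/def2-SVP in the gas phase of the lighter-group carbon to carbonyl carbon path lies 2.2 kcal/mol above that of the heavier-group carbon to carbonyl carbon path. The heavier-group carbon to carbonyl carbon path is favoured over the lighter-group carbon to carbonyl carbon path, of the paths computed. As to the size of the gap, the blind forecast of 2.5 kcal/mol for the gap by which the lighter-group carbon to carbonyl carbon path would lie below the other, both barriers taken in electronic energy above the separated molecules at ωB97M-V/def2-TZVP//B3LYP-D3(BJ)/def2-SVP in the gas phase, came out 4.7 kcal/mol too large.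

Do the two rings differ in energy? The reaction energy in electronic energy between the separate, relaxed molecules of the two sides at ωB97M-V/def2-TZVP//B3LYP-D3(BJ)/def2-SVP in the gas phase on the heavier-group carbon to carbonyl carbon path, -52.1 kcal/mol, and that on the lighter-group carbon to carbonyl carbon path, -52.7 kcal/mol, are about the same.

I look at the charges next. The two paths are about the same in the charge on C7 and the charge on C2, all at the transition state. The alkyne carbons remain. One path carries a charge of 0.00 e on C3 at the transition state of the lighter-group carbon to carbonyl carbon path and a charge of -0.14 e on C1. The other carries a charge of 0.06 e on C3 at the transition state of the heavier-group carbon to carbonyl carbon path and a charge of -0.15 e on C1.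

One more look, now at the level of the geometries. The barrier in electronic energy above the separated molecules at B3LYP-D3(BJ)/def2-SVP in the gas phase on the heavier-group carbon to carbonyl carbon path, 19.3 kcal/mol, and that on the lighter-group carbon to carbonyl carbon path, 20.0 kcal/mol, are about the same.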